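`CC[C:9](=[O:6])[C@:4]([O-:1])([OH:2])[CH:5]1CC1`

A: Take the reactant as drawn. C4 carries the negatively charged oxygen O1, the hydroxyl oxygen O2 and the cyclopropyl group through its ring carbon C5. Next to C4 stands the ketone carbon C9, with its oxygen O6 and an ethyl group.

B: And the step itself?

A: Drawn out with labels, it is `CC[C:9](=[O:6])[C@:4]([O-:1])([OH:2])[CH:5]1CC1>>CC[C@:9]([O-:6])([C:4](=[O:1])[OH:2])[CH:5]1CC1`. C5-C9 forms and C4-C5 breaks. O1-C4 rises to a double bond, and C9-O6 drops to a single bond. The cyclopropyl group ends up on C9, and C4 ends up as the carbon of a carboxylic acid.

B: What do we call it?

A: The step drawn here, read from left to right, is a 1,2-shift of a carbon group in the hydroxide adduct of an aliphatic 1,2-diketone, the migration step of the benzilic acid rearrangement.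

B: Before we talk about bonds in detail, what do bond order and charge stand for from here on?

A: For both terms, by bond order is meant the Wiberg bond order in the IAO basis, by charge the IAO charge, at B3LYP-D3(BJ)/ma-def2-SVP (with p functions on hydrogen).

B: Good. Before any numbers, what would one expect from these structures?

A: The forecaster reasoned that O1 would push electron density into C4 and expel C5. It expected C5 to slide across to the carbonyl carbon C9 while O6 took up the charge.

B: What would that mean for the height of the climb?

A: The forecaster thought the bent bonds of the cyclopropyl carbon would let it bridge C4 and C9 comfortably. It argued that the surrounding medium would stabilise the localized charge of the reactant and push the barrier upward. The forecaster guessed a figure for the barrier from those arguments.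

B: And what shape should the saddle point have?

A: The forecaster pictured C5 bridging C4 and C9 at roughly equal distances. It reasoned that O1 expelling C5 would be the driving force, so C4-C5 should be well stretched and C5-C9 should be only partly made. It expected C5-C9 to be slightly the longer of the two. It judged C4-C5 to be the bond further along.

B: Then let us go to the structures. Where does the path begin and end for these two bonds?

A: The path starts from a C4-C5 distance of 1.54 Å at the reactant end of the path and ends with a C5-C9 distance of 1.56 Å at the product end of the path.

B: And between those two ends?

A: The optimised saddle point has lengths of 2.16 Å for C5-C9 and 2.07 Å for C4-C5 at the transition state. For the forming bond, the forecast of 2.10 Å for C5-C9 came out 0.06 Å too short, which counts as a hit. The forecast of 1.98 Å for C4-C5 came out 0.09 Å too short, which counts as a hit.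

B: Lengths are one measure. How far has each bond come in its order?

A: C4-C5 has covered 61% of the way to its product bond order, and C5-C9 has covered 31% of the way to its product bond order. The structure there carries a bond order of 0.37 for C4-C5 and a bond order of 0.29 for C5-C9.

B: What about the two carbon-oxygen bonds that change?

A: The calculation puts them at a bond order of 1.46 for O1-C4 and a bond order of 1.50 for C9-O6.

B: What is the sequence of the bond that breaks and the bond that forms?

A: Along the path C5-C9 lags behind C4-C5. The blind forecast that C4-C5 would be further along than C5-C9 at the transition state holds: at the transition state, C4-C5 is further along than C5-C9.

B: Where does that put the saddle point on the path?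

A: On average the two forming and breaking bonds stand at 46% of their change in bond order at the transition state, and this is a central transition state. The path runs in one stage.

B: Now the energy. What is the convention?

A: One statement covers it: the level is ωB97M-V/def2-TZVP//B3LYP-D3(BJ)/ma-def2-SVP (with p functions on hydrogen) in a conductor-like polarizable continuum model of water and the energies are given in electronic energy, unless something else is named; a barrier is counted from the minimum at the reactant end of the path; the geometries were optimised in that medium too.

B: How high is the climb?

A: The climb comes out as a 21.3 kcal/mol barrier in electronic energy above the minimum at the reactant end of the path at ωB97M-V/def2-TZVP//B3LYP-D3(BJ)/ma-def2-SVP (with p functions on hydrogen) in a conductor-like polarizable continuum model of water. The blind forecast of 18.0 kcal/mol for the barrier in electronic energy above the minimum at the reactant end of the path at ωB97M-V/def2-TZVP//B3LYP-D3(BJ)/ma-def2-SVP (with p functions on hydrogen) in a conductor-like polarizable continuum model of water came out 3.3 kcal/mol too low.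

B: And where does the step end?

A: The step ends with a reaction energy in electronic energy between the minima at the two ends of the path at ωB97M-V/def2-TZVP//B3LYP-D3(BJ)/ma-def2-SVP (with p functions on hydrogen) in a conductor-like polarizable continuum model of water that comes to -6.3 kcal/mol.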